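`C[N:2]([CH2:6][CH:1]=[CH2:8])[C:4](c1ccc(O)cc1)=[CH2:3]`

A: Start with the groups. N2 carries a methyl group, C4 carries a para-hydroxyphenyl group, and C3 is a methylene end double-bonded to C4.

B: And the other arm on N2?

A: An allyl chain. C6 is its methylene next to N2, C6 is joined to C1, and C1 is double-bonded to the methylene end C8. The step as drawn is `C[N:2]([CH2:6][CH:1]=[CH2:8])[C:4](c1ccc(O)cc1)=[CH2:3]>>C/[N:2]=[C:4](/c1ccc(O)cc1)[CH2:3][CH2:8][CH:1]=[CH2:6]`.

B: Which bonds must change?

A: C3-C8 forms and N2-C6 breaks. C4-N2 rises to a double bond, C6-C1 rises to a double bond, C3-C4 drops to a single bond, and C1-C8 drops to a single bond. The methyl group stays on N2 and the para-hydroxyphenyl group stays on C4.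

A: As drawn, from left to right, this step is a Claisen-type [3,3]-sigmatropic rearrangement of an allyl vinyl or allyl aryl ether, sulfide or amine.

B: What would one expect from the structures alone?

A: The forecaster reasoned that the path would run in one stage, through a single transition state with no intermediate. The forecaster reasoned that the nitrogen lone pair would make N2 eager to become an imine nitrogen, and that this would pull N2-C6 apart ahead of C3-C8. The forecaster thought that the para-hydroxyphenyl group on C4 would reinforce the same sequence.

B: And the position of the transition state, and its height?

A: The forecaster reasoned that bond making would have to be under way as well, and that this would put the transition state near the middle. The forecaster reasoned that a neutral shift of this kind would be sluggish, and that the boat arrangement would add to the barrier.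

B: Which atoms do we watch along the path?

A: C3, C8, N2 and C6. The setting, unless another is named: electronic energy, B3LYP-D3(BJ)/def2-SVP, the gas phase, with a barrier measured from the minimum at the reactant end of the path. The transition state computed for this step is a boat. By bond order is meant the Wiberg bond order in the IAO basis, by charge the IAO charge. For C3-C8 and N2-C6, 2% into the stretch of the path in which the bonds change, the electronic energy at B3LYP-D3(BJ)/def2-SVP in the gas phase stands at 18.5 kcal/mol above the minimum at the reactant end of the path; C3-C8 is 2.76 Å long (bond order 0.03), N2-C6 is 1.56 Å long (0.91).

B: Where does the transition state lie?

A: The transition state is reached at 48% of the stretch of the path in which the bonds change. The blind forecast that the transition state would be central holds: early or late is judged here by the bond orders: on average the two forming and breaking bonds have come 47% of their way at the transition state (early under 40%, late over 60%), which makes it central; the place on the way, in per cent of the stretch, is a second measure.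

B: Do the two bonds change together or one after the other?

A: The blind forecast that N2-C6 would change before C3-C8 along the path holds: along the path N2-C6 changes before C3-C8. Here N2-C6 has made half of its change by 41% of the stretch of the path in which the bonds change, and C3-C8 has made half of its change by 58% of that stretch. At the transition state, C3-C8 is less advanced than N2-C6.

B: How many stages are there?

A: The blind forecast that the path would run in one stage holds: the path runs in one stage.

B: How high is the top of the path?

A: The calculation gives a barrier that comes to 45.3 kcal/mol in electronic energy above the minimum at the reactant end of the path at ωB97M-V/def2-TZVP//B3LYP-D3(BJ)/def2-SVP in the gas phase. The path's own energies carry a barrier that comes to 39.6 kcal/mol in electronic energy above the minimum at the reactant end of the path at B3LYP-D3(BJ)/def2-SVP in the gas phase. The blind forecast of 33.0 kcal/mol for the barrier in electronic energy above the minimum at the reactant end of the path at B3LYP-D3(BJ)/def2-SVP in the gas phase came out 6.6 kcal/mol too low.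

B: And C3-C8 and N2-C6 beyond the transition state?

A: 98% into the stretch of the path in which the bonds change, the electronic energy at B3LYP-D3(BJ)/def2-SVP in the gas phase stands at 12.2 kcal/mol above the minimum at the reactant end of the path; C3-C8 is 1.70 Å long (bond order 0.90), N2-C6 is 2.58 Å long (0.03). From the point at 98% of that stretch the energy has 18.0 kcal/mol yet to fall to the minimum at the product end of the path. The step as a whole has a reaction energy of -5.8 kcal/mol in electronic energy between the minima at the two ends of the path at B3LYP-D3(BJ)/def2-SVP in the gas phase.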